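Which bonds does the step `C[C:5]#[N+:9][N-:3][C:4](F)=[CH2:6]>>C[C:5]1=[N:9][N:3]=[C:4](F)[CH2:6]1` change, and what separates its two sides? A methyl group sits on C5, a fluorine atom sits on C4, and C6 is a methylene end. The step drawn here, read from left to right, is a 1,5-electrocyclisation of an N-vinyl nitrile imine. The reactant is an open chain that runs C5, N9, N3, C4, C6, with a triple bond between C5 and N9, a formal positive charge on N9, a formal negative charge on N3, and a double bond between C4 and C6 at the end of the chain. The product is a five-membered ring with no formal charge. One bond is new on the product side: C5-C6 forms, joining the carbon of the triple bond to the methylene end and closing the ring. No pair of atoms loses its bond as drawn. C5-N9 drops to a double bond, C4-C6 drops to a single bond, and N3-C4 rises to a double bond. The class is one in which one molecule becomes another; the level is B3LYP-D3(BJ)/def2-SVP in the gas phase, for geometries and harmonic frequencies too; both reaction energies are differences between the reactant and the product, each at its lowest located minimum, product side less reactant side; 298.15 K, every species an ideal gas at 1 atm. For this step the calculation gives a reaction energy of -36.5 kcal/mol in electronic energy and of -32.7 kcal/mol in free energy: its correction is +3.8 kcal/mol. This correction is made of +0.8 kcal/mol in zero-point energy and thermal enthalpy and +3.0 kcal/mol in the entropy term. Whatever the class, over 14,077 computed steps in which one molecule becomes another, the largest with 26 non-hydrogen atoms, the median of the corrections is 0.0 kcal/mol and four in five fall between -1.7 kcal/mol and +2.8 kcal/mol; so a step of no known class is estimated by its electronic reaction energy unchanged, with 2.8 kcal/mol as the margin. Set apart as this class, 133 counted steps show a median correction of +3.5 kcal/mol, with +2.4 kcal/mol to +4.0 kcal/mol for four in five; this step's own correction lies inside that range. The finer rule puts the reaction energy in free energy of a further step of the class at its electronic reaction energy plus 3.5 kcal/mol, margin 1.1 kcal/mol (how far that range reaches from its median); both margins are on the correction between the two kinds of energy, neither on the level's own error. On this step the coarser rule adds nothing: -36.5 kcal/mol against -32.7 kcal/mol computed, 3.8 kcal/mol apart, outside the coarser rule's margin of 2.8 kcal/mol. By the class's rule the estimate is -36.5 kcal/mol plus 3.5 kcal/mol, or -33.0 kcal/mol: a gap of 0.3 kcal/mol to the computed -32.7 kcal/mol, inside that rule's margin of 1.1 kcal/mol; on this step the class's rule is the closer of the two. On the same geometries the more reliable ωB97M-V/def2-TZVP gives this step an electronic reaction energy of -48.0 kcal/mol.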